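In `CO/[CH:7]=[CH:1]\[CH:5]=[CH2:8].CN(C)C(=O)[C:2]#[CH:3]>>CO[C@@H:7]1[CH:1]=[CH:5][CH2:8][CH:3]=[C:2]1C(=O)N(C)C` a methoxy group sits on C7, one end of the four-carbon chain C7, C1, C5, C8, and the other end, C8, is a bare methylene end. On the alkyne the dimethylamide group sits on C2, and C3 carries a hydrogen. Which bonds must change? C8-C3 and C7-C2 form, and a ring of six atoms closes in the product. C1-C7 and C8-C5 drop to single bonds, C5-C1 rises to a double bond, and C3-C2 drops to a double bond.

The step drawn here, read from left to right, is a Diels-Alder reaction with an alkyne as the dienophile. Turning an acyl group about its bond to the alkyne carbon can give more than one saddle point, and only one of them is given here, so its barrier is not shown to be the lowest; a check of eight reactions of amide, aldehyde, trifluoromethyl ketone and diester alkynes (b3lyp-d3bj with def2-svp, up to five starts each) found two to four, the two lowest about the same in height on six, close on two.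

What would the structures alone lead one to expect? The forecaster reasoned that the methoxy group on C7 would raise the occupied frontier level of the diene, and that the amide group on C2 would lower the empty level of the alkyne. A narrower frontier gap should give a lower barrier than a bare diene and a bare alkyne would. The forecaster thought that a cost would stand against this, from the methoxy group meeting the C8 hydrogens as the diene took up its reactive shape. Alkyne partners were also expected to be no more reactive than the matching alkenes. For the reaction energy the forecaster reasoned that two pi bonds would be traded for two sigma bonds, and it expected a strong release of energy. The amide should stay conjugated with the new ring double bond, while the methoxy group would give up its conjugation at a small cost.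

How high, then, is the climb? Unless something else is named, barriers are counted from the separated molecules and given in electronic energy, in the gas phase, at ωB97M-V/def2-TZVP//B3LYP-D3(BJ)/def2-SVP. On this count the step has a barrier that comes to 19.2 kcal/mol above the separated molecules, in electronic energy at ωB97M-V/def2-TZVP//B3LYP-D3(BJ)/def2-SVP in the gas phase. On this height, the blind forecast of 22.0 kcal/mol for the barrier in electronic energy above the separated molecules at ωB97M-V/def2-TZVP//B3LYP-D3(BJ)/def2-SVP in the gas phase turned out 2.8 kcal/mol too high.

What happens to that number as the kind of energy changes? Zero-point energy comes in next, and the step then shows a barrier that comes to 20.5 kcal/mol above the separated molecules, in electronic energy with zero-point energy at ωB97M-V/def2-TZVP//B3LYP-D3(BJ)/def2-SVP in the gas phase. The enthalpy of activation is the difference in enthalpy between the saddle point and the starting point, which counts zero-point and thermal energy on top of the electronic energy. Next stands a barrier that comes to 19.8 kcal/mol above the separated molecules, in enthalpy at ωB97M-V/def2-TZVP//B3LYP-D3(BJ)/def2-SVP in the gas phase. The step continues with a barrier that comes to 33.9 kcal/mol above the separated molecules, in free energy (harmonic, 1 atm) at ωB97M-V/def2-TZVP//B3LYP-D3(BJ)/def2-SVP in the gas phase. The treatment of the low modes yields a barrier that comes to 34.6 kcal/mol above the separated molecules, in free energy (low modes after Grimme, 1 atm) at ωB97M-V/def2-TZVP//B3LYP-D3(BJ)/def2-SVP in the gas phase. The standard state is the remaining thing to vary, and the harmonic treatment then has a barrier that comes to 32.0 kcal/mol above the separated molecules, in free energy (harmonic, 1 M) at ωB97M-V/def2-TZVP//B3LYP-D3(BJ)/def2-SVP in the gas phase. With the low modes treated as well, the figure is a barrier that comes to 32.7 kcal/mol above the separated molecules, in free energy (low modes after Grimme, 1 M) at ωB97M-V/def2-TZVP//B3LYP-D3(BJ)/def2-SVP in the gas phase.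

From which point is all this counted? Every barrier so far starts from the separated molecules. The two partners also form a complex, the minimum at the reactant end of the path, and that minimum is a starting point of its own. Counted from it, the saddle point stands at a barrier that comes to 26.2 kcal/mol above the complex of the two partners, in electronic energy at ωB97M-V/def2-TZVP//B3LYP-D3(BJ)/def2-SVP in the gas phase. The same zero, with the low modes treated, brings a barrier that comes to 27.2 kcal/mol above the complex of the two partners, in free energy (low modes after Grimme, 1 M) at ωB97M-V/def2-TZVP//B3LYP-D3(BJ)/def2-SVP in the gas phase.

How far apart do the two zeros lie? Counted from the complex of the two partners the barrier in electronic energy at B3LYP-D3(BJ)/def2-SVP in the gas phase is 9.4 kcal/mol higher than counted from the separated molecules. The depth of the complex is no sharp number here: in a double-zeta basis close partners borrow each other's basis functions, and that lowers both the complex and the transition state by a few kcal/mol against the separated molecules.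

Where does the step lead? It ends in `CO[C@@H]1C=CCC=C1C(=O)N(C)C`. The path spans a reaction energy that comes to -52.4 kcal/mol between the minima at the two ends of the path, in electronic energy at ωB97M-V/def2-TZVP//B3LYP-D3(BJ)/def2-SVP in the gas phase. The geometry method has a reaction energy that comes to -49.7 kcal/mol between the minima at the two ends of the path, in electronic energy at B3LYP-D3(BJ)/def2-SVP in the gas phase. The two sides stand at a reaction energy that comes to -62.2 kcal/mol between the separate, relaxed molecules of the two sides, in electronic energy at ωB97M-V/def2-TZVP//B3LYP-D3(BJ)/def2-SVP in the gas phase. The blind forecast of -57.0 kcal/mol for the reaction energy in electronic energy between the separate, relaxed molecules of the two sides at ωB97M-V/def2-TZVP//B3LYP-D3(BJ)/def2-SVP in the gas phase turned out 5.2 kcal/mol too high.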